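What changes between the two sides of this step, atom by atom, and what does the calculation make of it?

Start with the groups at the reacting atoms, in the reaction as drawn: `C[Si-:9](C)[S@@H+:2]CC1CCC1>>C[SiH:9](C)[S:2]CC1CCC1`. On the left, Si9 carries two methyl groups and a formal negative charge, and its third bond runs to S2. S2 carries a formal positive charge, H2 and a methylene group. That methylene group is attached to a cyclobutane ring of four carbons.

As drawn, from left to right, this step is a shift of a hydrogen from sulfur to silicon in the Lewis adduct of a silylene with a single thiol molecule, the second half of the insertion into the S-H bond, computed in the gas phase.

On the right, both formal charges are gone and the molecule is neutral. The new bond is Si9-H2, and S2-H2 breaks. Si9 carries four groups on this side: two methyl groups, the former H2 and S2. S2 is bonded to Si9 and the methylene carbon.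

The geometries come from B3LYP-D3(BJ)/def2-SVP and stay the same at both levels; all energies are electronic energies in the gas phase; each reaction energy is taken between the reactant and the product, each at its lowest located minimum. At B3LYP-D3(BJ)/def2-SVP this step's reaction energy is -51.6 kcal/mol; at ωB97M-V/def2-TZVP it is -53.8 kcal/mol: a shift of -2.2 kcal/mol. Among the 141 steps counted for this class, the median shift is -1.7 kcal/mol and eight of ten fall between -2.5 kcal/mol and -0.9 kcal/mol; this step, one of those counted, lies inside that span. With a further step of this class in hand, the class's rule gives that step's reaction energy at ωB97M-V/def2-TZVP as the one at B3LYP-D3(BJ)/def2-SVP less 1.7 kcal/mol, give or take 0.8 kcal/mol, that span's farthest reach from its median; such a margin covers the move from one level to the other and says nothing of the error left at the second. This step by the rule: -51.6 kcal/mol less 1.7 kcal/mol comes to -53.3 kcal/mol, against -53.8 kcal/mol at ωB97M-V/def2-TZVP; the difference, 0.5 kcal/mol, is inside the margin; without the median shift the two values lie 2.2 kcal/mol apart.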